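The forecaster had the drawings, the list of bonds that change and the question asked; it had no energy and no distance from the calculation. The drawn reaction is `O=C1CC(=NN1c1c(C)cc(cc1)S(O)(=O)=O)[C@]([O-:6])([NH2+:8]CCC)OCC(F)(F)F.c1[c:3]([nH:7]ccc1)=[O:4]>>CCC[NH:8][C@@](C1=NN(C(=O)C1)c1c(cc(cc1)S(O)(=O)=O)C)(OCC(F)(F)F)[OH:6].c1c[c:3]([n:7]cc1)[OH:4]`.

The change drawn is a proton relay by way of 2-pyridone that turns a zwitterionic tetrahedral adduct into the neutral form.

In the substrate, N8 bears a formal positive charge and O6 a formal negative charge, and both sit on one carbon. In the pyridone, N7 bears H7 and C3 bears O4. Four bonds to hydrogen are involved: O6-H7 and H8-O4 form, while N8-H8 and N7-H7 break. In the products, O6 carries the former H7 and O4 carries the former H8.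

The forecaster reasoned that separated charges on atoms bonded to the same carbon would be very unfavourable. It expected O6 to remain a very strong base and the ammonium nitrogen to be a strong acid. The forecaster pictured both hydrogens held in short contacts within a cyclic arrangement in the reactants. The barrier should then be mostly the cost of moving the protons along those contacts.

The forecaster judged that the transfer of H7 to O6 should be ahead at the saddle point because it would neutralise the strongest base. It expected O6-H7 to be fairly short there, with H7 nearly shared between N7 and O6. The transfer of H8 should be behind, since O4 should become strongly basic only once the ring had lost H7. The forecaster expected H8 to sit closer to N8, with H8-O4 a strong contact and short of a formed bond.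

A neural network potential named OrbMol v2 supplied both geometries and energies.

For the energies, barriers start from the reactant-side minimum, as gas-phase electronic energy, save where noted; at the reactant end the molecules lie together as a single complex.

For the step itself, the calculation yields a barrier of 5.0 kcal/mol. The blind forecast of 2.0 kcal/mol for the barrier lay 3.0 kcal/mol too low. Next comes a reaction energy of -3.1 kcal/mol from one end of the path to the other, the products lying together as one complex. The barrier belongs to one starting conformer.

Now the bonds to hydrogen. The reactants have an N7-H7 length of 1.05 Å at the path's reactant end and N8-H8 at 1.05 Å in the path's first minimum. The products show O6-H7 of length 0.99 Å at the product end of the path and H8-O4 at 1.00 Å in the path's last minimum.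

For the two bonds that break, at the saddle point N8-H8 in the transition state, 1.15 Å, is shorter than N7-H7, 1.34 Å. The Wiberg bond orders were computed with GFN2-xTB. The same structure carries N8-H8 with a bond order of 0.61 in the transition structure and N7-H7 with a bond order of 0.37. For the two new bonds it carries O6-H7 with a bond order of 0.49 and H8-O4 with a bond order of 0.27. The pyridone part of the structure shows O4-C3 with a bond order of 1.35.

The distances of the new bonds come last. The bond to H7 appears as O6-H7 at 1.16 Å in the transition structure. The forecast of 1.25 Å for O6-H7 was 0.09 Å too long. On the other side of the relay, the computed structure shows H8-O4 measuring 1.38 Å at the transition state. The forecast of 1.50 Å for H8-O4 ended up 0.12 Å too long. The potential approximates ωB97M-V in def2-TZVPD. To match DFT on like steps, the energy of the saddle point was lowered by three tenths of a kcal/mol.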